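What does "the barrier" mean for `O=C=CCl` adding to `CC(C)C=O`, when one saddle point can be quoted with several numbers?

Let us start with what the drawings show. In `O=[C:8]=[CH:2]Cl` the chlorine sits on C2, and C2 is double-bonded to C8, which also bears the ketene's oxygen. In `CC(C)[CH:6]=[O:4]` the isopropyl group sits on C6, and C6 is double-bonded to O4. The product `CC(C)[C@H:6]1[O:4][C:8](=O)[C@@H:2]1Cl` holds a four-membered ring. Two bonds form, C2-C6 and C8-O4, while C2-C8 and C6-O4 each drop to a single bond.

The forecaster reasoned that O4 would attack C8 first and that C2-C6 would close later in the same transition state. It reasoned that the chlorine should lower the barrier and that the two effects of the isopropyl group should roughly cancel. The forecaster thought that the oxygen should be a good nucleophile, but that the new four-membered ring should cost energy. For the overall energy, the forecaster argued that trading two pi bonds for two sigma bonds should release energy, but that the ring and the lost aldehyde carbonyl should give part of it back.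

Now we need terms for the count: what follows is electronic energy at ωB97M-V/def2-TZVP on geometries from B3LYP-D3(BJ)/def2-SVP in the gas phase wherever nothing else is named, with each barrier counted from the separated molecules. The step then comes with a barrier in electronic energy above the separated molecules at ωB97M-V/def2-TZVP//B3LYP-D3(BJ)/def2-SVP in the gas phase that comes to 16.4 kcal/mol. The blind forecast of 22.0 kcal/mol for the barrier in electronic energy above the separated molecules at ωB97M-V/def2-TZVP//B3LYP-D3(BJ)/def2-SVP in the gas phase lies 5.6 kcal/mol over the calculated value. Across the whole step, the calculation arrives at a reaction energy of -39.1 kcal/mol in electronic energy between the separate, relaxed molecules of the two sides at ωB97M-V/def2-TZVP//B3LYP-D3(BJ)/def2-SVP in the gas phase. The blind forecast of -20.0 kcal/mol for the reaction energy in electronic energy between the separate, relaxed molecules of the two sides at ωB97M-V/def2-TZVP//B3LYP-D3(BJ)/def2-SVP in the gas phase lies 19.1 kcal/mol over the calculated value.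

So that is one number for each question, but the barrier has other versions. Two partners can also meet in a complex, and that gives a second starting point. The same saddle point then has a barrier in electronic energy above the complex of the two partners at ωB97M-V/def2-TZVP//B3LYP-D3(BJ)/def2-SVP in the gas phase that comes to 21.4 kcal/mol. The two zeros can also be compared directly: counted from the complex of the two partners the barrier in electronic energy at B3LYP-D3(BJ)/def2-SVP in the gas phase is 6.5 kcal/mol higher than counted from the separated molecules. Keep basis-set superposition in mind: with a double-zeta basis, partners that sit close use each other's basis functions, so the complex and the saddle point both come out a few kcal/mol too low relative to the separated molecules.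

Next, keep the geometries fixed and change only the method. The barrier in electronic energy above the separated molecules in the gas phase, always with the saddle point and the minima on both sides as optimised at B3LYP-D3(BJ)/def2-SVP, comes to 12.5 kcal/mol at B3LYP-D3(BJ)/def2-SVP, 15.0 kcal/mol at M06-2X/6-31G(d), 17.3 kcal/mol at ωB97X-D/6-311+G(d,p) and 16.4 kcal/mol at ωB97M-V/def2-TZVP. Now take the shifts one at a time. Set against B3LYP-D3(BJ)/def2-SVP, M06-2X/6-31G(d)//B3LYP-D3(BJ)/def2-SVP raises the barrier, counted from the separated molecules, by 2.4 kcal/mol, both in electronic energy in the gas phase. Likewise, set against B3LYP-D3(BJ)/def2-SVP, ωB97X-D/6-311+G(d,p)//B3LYP-D3(BJ)/def2-SVP raises the barrier, counted from the separated molecules, by 4.8 kcal/mol, both in electronic energy in the gas phase.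

Last comes the surrounding continuum, tried in two models for each of two media. Going from the gas phase to a conductor-like polarizable continuum model of toluene at B3LYP-D3(BJ)/def2-SVP, in electronic energy, moves the barrier, counted from the separated molecules, by 0.4 kcal/mol, which counts as about the same, and going from the gas phase to the SMD (solvation model based on density) continuum model of toluene at B3LYP-D3(BJ)/def2-SVP, in electronic energy, moves the barrier, counted from the separated molecules, by 0.9 kcal/mol, which counts as about the same. Going from the gas phase to a conductor-like polarizable continuum model of acetonitrile at B3LYP-D3(BJ)/def2-SVP, in electronic energy, moves the barrier, counted from the separated molecules, by 0.9 kcal/mol, which counts as about the same, while going from the gas phase to the SMD (solvation model based on density) continuum model of acetonitrile at B3LYP-D3(BJ)/def2-SVP, in electronic energy, lowers the barrier, counted from the separated molecules, by 2.1 kcal/mol.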